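Read the drawing before anything else: `CC(C)/[CH:2]=[S+:4]/[O-:7].C[CH:6]=[CH2:1]>>CC(C)[C@H:2]1[S:4][O:7][C@@H:6](C)[CH2:1]1`. The sulfine carbon C2 carries an isopropyl group and one hydrogen and is doubly bonded to S4. S4 bears a formal positive charge and is bonded to O7, which bears a formal negative charge. On the alkene, C6 carries the methyl group, and C1 is the methylene end with two hydrogens.

The step drawn here, read from left to right, is a 1,3-dipolar cycloaddition of a sulfine (a thiocarbonyl oxide) to an alkene.

Which bonds does the drawing ask for? C2-C1 forms and O7-C6 forms, which closes a ring of C2, S4, O7, C6 and C1. C2-S4 drops to a single bond, and C1-C6 drops to a single bond. In the product the methyl group is on C6, next to O7, and the isopropyl group is on C2, next to S4. The transition state is endo, with a ring of five reacting atoms.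

How high is the barrier of this saddle point, from which zero is it counted, and what becomes of the number with another method? What follows is electronic energy at ωB97M-V/def2-TZVP on geometries from B3LYP-D3(BJ)/def2-SVP in the gas phase wherever nothing else is named, with each barrier counted from the separated molecules. The calculation gives this endo saddle point a barrier in electronic energy above the separated molecules at ωB97M-V/def2-TZVP//B3LYP-D3(BJ)/def2-SVP in the gas phase that comes to 18.6 kcal/mol.

Where else can the count start? The two partners also form a complex, a minimum at the reactant end of the path. Computed from that minimum, the step has a barrier in electronic energy above the complex of the two partners at ωB97M-V/def2-TZVP//B3LYP-D3(BJ)/def2-SVP in the gas phase that comes to 21.2 kcal/mol.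

How far apart do the two zeros lie on the surface where the geometries were optimised? Counted from the complex of the two partners the barrier in electronic energy at B3LYP-D3(BJ)/def2-SVP in the gas phase is 5.2 kcal/mol higher than counted from the separated molecules. One caution: in a basis of this size each partner borrows the other's basis functions once the two are close, which lowers the complex and the transition state by a few kcal/mol against the separated molecules (basis-set superposition).

What happens when the structures stay as they are and only the energy method changes? With the saddle point and the minima on both sides kept as optimised at B3LYP-D3(BJ)/def2-SVP, the barrier in electronic energy above the separated molecules in the gas phase comes to 8.2 kcal/mol at B3LYP-D3(BJ)/def2-SVP, 17.3 kcal/mol at B3LYP/6-31G(d), 8.7 kcal/mol at B3LYP-D3(BJ)/6-31G(d), 12.8 kcal/mol at M06-2X/6-311+G(d,p) and 18.6 kcal/mol at ωB97M-V/def2-TZVP. How does each of these compare with the method that supplied the geometries? In the calculation, going from B3LYP-D3(BJ)/def2-SVP to B3LYP/6-31G(d)//B3LYP-D3(BJ)/def2-SVP, in electronic energy in the gas phase, raises the barrier, counted from the separated molecules, by 9.2 kcal/mol. Next, going from B3LYP-D3(BJ)/def2-SVP to B3LYP-D3(BJ)/6-31G(d)//B3LYP-D3(BJ)/def2-SVP, in electronic energy in the gas phase, moves the barrier, counted from the separated molecules, by 0.5 kcal/mol, which counts as about the same. Then going from B3LYP-D3(BJ)/def2-SVP to M06-2X/6-311+G(d,p)//B3LYP-D3(BJ)/def2-SVP, in electronic energy in the gas phase, raises the barrier, counted from the separated molecules, by 4.6 kcal/mol.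

Where does the step lead? The path ends with a reaction energy of -32.8 kcal/mol in electronic energy between the minima at the two ends of the path at ωB97M-V/def2-TZVP//B3LYP-D3(BJ)/def2-SVP in the gas phase. The same minima show a reaction energy of -39.1 kcal/mol in electronic energy between the minima at the two ends of the path at B3LYP-D3(BJ)/def2-SVP in the gas phase.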